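What happens when these two molecules meet in `C[CH:6]=[N+:7]=[N-:8].CO[C:2](C)=[CH2:3]>>CO[C@:2]1(C)[C@H:6](C)[N:7]=[N:8][CH2:3]1`, and how far can I get from the structures alone?

The forecaster's first thought on seeing the structures was that the diazo carbon C6 should be the nucleophilic end of the dipole. Before we follow that thought, let us settle what we are looking at.

The step drawn here, read from left to right, is a 1,3-dipolar cycloaddition of a diazo compound to an alkene.

Partner A is `C[CH:6]=[N+:7]=[N-:8]`, which bears C6, N7 and N8, and partner B is `[CH2:3]=[C:2](C)OC`, which bears C2 and C3.

Read the drawing slowly. C6 carries a methyl group and one hydrogen, C2 carries a methyl group and a methoxy group, and C3 is a methylene end. Two bonds form, C6-C2 and N8-C3, and they close a five-membered ring that runs through C2, C6, N7, N8 and C3. C2-C3 drops to a single bond, and so does C6-N7.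

Now back to the forecaster, who had nothing more than this to work with. The forecaster reasoned that the methoxy group would push density onto C3 and leave C2 positively polarised. It reasoned that nucleophilic C6 meeting electrophilic C2 would be the natural match, while N8 would have to engage the electron-rich C3. The forecaster argued that a nucleophilic dipole and an electron-rich alkene would give a poor frontier-orbital match on either side, and that this should push the barrier up. C2 would become quaternary under its methyl and methoxy groups, and that should raise the barrier as well.

The forecaster then turned to the geometry. It expected C6-C2 to be the more advanced bond, with good overlap between two carbons and the pairing of donor and acceptor along that axis. N8-C3 should lag, with less electronic drive behind it. The forecaster concluded that with both distances still above final bond lengths the transition state should be central.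

With that reasoning laid out, let us turn to the calculation and take things one at a time. The path has a single stage, and its saddle point has a single imaginary frequency of 487i cm-1. Next, look at which atoms move along that frequency. C6-C2 makes up 59% of the stretching of the two forming bonds in the imaginary mode, and N8-C3 makes up 41% of the stretching of the two forming bonds in the imaginary mode.

Start with the new carbon-carbon bond. The optimised structure has C6-C2 at 2.22 Å at the transition state. The forecast of 2.25 Å for C6-C2 came out 0.03 Å too long, which counts as a hit. For scale, the path ends with C6-C2 at 1.55 Å at the product end of the path.

The nitrogen-carbon contact is the second one to inspect, and there the saddle point shows N8-C3 at 2.24 Å at the transition state. The forecast of 2.45 Å for N8-C3 came out 0.21 Å too long. The matching figure for scale is N8-C3 at 1.48 Å at the product end of the path.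

Lengths are one way of looking at a bond, and electrons give another. Here a definition is needed: by bond order is meant the Wiberg bond order in the IAO basis, by charge the IAO charge, at B3LYP-D3(BJ)/def2-SVP. The bond order of C6-C2 at the transition state, 0.36, and that of N8-C3, 0.34, are about the same. The remaining bonds of the ring show C6-N7 with a bond order of 1.24 at the transition state, C2-C3 with a bond order of 1.48 and N7-N8 with a bond order of 2.26.

Now put each forming bond on a scale from start to finish. C6-C2 has made 38% of its change in bond order, and N8-C3 has made 34% of its change in bond order. The two forming bonds have made 36% of their change in bond order on average, with a synchronicity of 0.95 at the transition state. The blind forecast that the transition state would be central does not hold: this is an early transition state.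

Energies come in at this point. Here is the convention: unless something else is named, an energy here is an electronic energy with zero-point energy at ωB97M-V/def2-TZVP on geometries from B3LYP-D3(BJ)/def2-SVP in the gas phase and a barrier is counted from the complex of the two partners. For the step overall the calculation arrives at a -26.1 kcal/mol reaction energy at ωB97M-V/def2-TZVP//B3LYP-D3(BJ)/def2-SVP in the gas phase, in electronic energy with zero-point energy, between the minima at the two ends of the path.

Let us look at the orbitals before the cost of the climb. Among the frontier levels stand the HOMO of partner A at -5.7 eV at B3LYP-D3(BJ)/def2-SVP and the LUMO of partner A at -1.2 eV at B3LYP-D3(BJ)/def2-SVP. Across from them stand the HOMO of partner B at -6.1 eV at B3LYP-D3(BJ)/def2-SVP and the LUMO of partner B at 1.0 eV at B3LYP-D3(BJ)/def2-SVP. The gap from the HOMO of partner A to the LUMO of partner B at B3LYP-D3(BJ)/def2-SVP, 6.7 eV, is larger than the gap from the HOMO of partner B to the LUMO of partner A at B3LYP-D3(BJ)/def2-SVP, 4.9 eV.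

The cost of reaching the saddle point can be split between the two partners. The electronic distortion energy of partner A at B3LYP-D3(BJ)/def2-SVP in the gas phase, 22.5 kcal/mol, is larger than that of partner B, 11.2 kcal/mol. Against that stands an electronic interaction energy of -16.4 kcal/mol between the two distorted partners at the transition state at B3LYP-D3(BJ)/def2-SVP in the gas phase. The 22.5 kcal/mol of electronic energy to distort partner A, the 11.2 kcal/mol of electronic energy to distort partner B and the electronic interaction energy of -16.4 kcal/mol between them add up to the barrier of 17.3 kcal/mol in electronic energy above the separated molecules at B3LYP-D3(BJ)/def2-SVP in the gas phase.

The last energy to place is a 25.6 kcal/mol barrier at ωB97M-V/def2-TZVP//B3LYP-D3(BJ)/def2-SVP in the gas phase, in electronic energy with zero-point energy, above the complex of the two partners. The blind forecast of 23.0 kcal/mol for the barrier in electronic energy with zero-point energy above the complex of the two partners at ωB97M-V/def2-TZVP//B3LYP-D3(BJ)/def2-SVP in the gas phase came out 2.6 kcal/mol too low.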